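Start with the two partners as drawn. The azide `N#CC[N:2]=[N+:6]=[N-:5]` carries a cyanomethyl group on N2, with the cyano group one carbon away from that nitrogen. N6 stands in the middle of the azide chain, and N5 at its other end carries nothing. The alkyne `C[C:7]#[C:8]CC` is an internal one: C7 bears a methyl group and C8 bears an ethyl group. Neither alkyne carbon carries a hydrogen, and the two groups differ by one extra carbon in the ethyl group.

Either way round, the drawn product is a five-membered ring holding three nitrogens and two carbons. The question for anyone planning this chemistry is which carbon meets which nitrogen. On path 1, N2-C7 and N5-C8 form, as in `N#CC[N:2]=[N+:6]=[N-:5].CC[C:8]#[C:7]C>>CC[c:8]1[n:5][n:6][n:2](CC#N)[c:7]1C`, and the product is `CC[c:8]1[n:5][n:6][n:2](CC#N)[c:7]1C`. Here the methyl group ends up beside the cyanomethyl group on N2, and the ethyl group beside N5. On path 2, N2-C8 and N5-C7 form, as in `N#CC[N:2]=[N+:6]=[N-:5].CC[C:8]#[C:7]C>>CC[c:8]1[n:2](CC#N)[n:6][n:5][c:7]1C`, and the product is `CCc1c(C)nnn1CC#N`. Here the ethyl group ends up beside the cyanomethyl group. The same four atoms react on both paths, and the two products are isomers.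

The forecaster reasoned that both alkyl groups would donate weakly and almost equally. It reasoned that the electronic preference between the two orientations should be essentially nil. The forecaster expected that the choice would fall to the contact near the substituted nitrogen. Ethyl was thought to be only slightly larger than methyl. The forecaster judged that the forming bonds would still be long and that the contact would be mild. The forecaster expected that the two barriers would come out as the same.

The level is ωB97M-V/def2-TZVP//B3LYP-D3(BJ)/def2-SVP in the gas phase and the energies are given in electronic energy, unless something else is named; a barrier is counted from the complex of the two partners. Now the two heights. The blind forecast that the two barriers would come out about the same holds: the barrier in electronic energy above the complex of the two partners at ωB97M-V/def2-TZVP//B3LYP-D3(BJ)/def2-SVP in the gas phase on path 2, 23.2 kcal/mol, and that on path 1, 23.3 kcal/mol, are about the same. Side by side, the barrier in electronic energy above the complex of the two partners at ωB97M-V/def2-TZVP//B3LYP-D3(BJ)/def2-SVP in the gas phase of path 1 and that of path 2 lie 0.1 kcal/mol apart, which counts as about the same. Path 2 and path 1 lie too close to name a winner.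

What do the two transition states look like? By bond order is meant the Wiberg bond order in the IAO basis, by charge the IAO charge, at B3LYP-D3(BJ)/def2-SVP. Take the orientation with the methyl-bearing carbon on N2. N2-C7 has covered 19% of the way to its product bond order at the transition state of path 1, and N5-C8 has covered 23% of the way to its product bond order. At the transition state of path 1, N5-C8 and N2-C7 are about equally far along. Now swap the alkyne end for end, with the ethyl-bearing carbon on N2. N2-C8 has covered 19% of the way to its product bond order at the transition state of path 2, and N5-C7 has covered 23% of the way to its product bond order. At the transition state of path 2, N5-C7 and N2-C8 are about equally far along. Across the pair, the transition state is early in both paths.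

Next come the atoms where the two partners meet. On the nitrogen side, the two paths are about the same in the charge on N2 and the charge on N5, all at the transition state. On the alkyne side, the calculation has C7 with a charge of -0.01 e at the transition state of path 1 and C8 with a charge of -0.05 e. The other orientation has C8 with a charge of -0.02 e at the transition state of path 2 and C7 with a charge of -0.05 e. In both pairs C7 keeps its methyl group and C8 keeps its ethyl group.

At the end of each path stand the two isomeric products from the drawing. The reaction energy in electronic energy between the minima at the two ends of the path at ωB97M-V/def2-TZVP//B3LYP-D3(BJ)/def2-SVP in the gas phase on path 1, -69.9 kcal/mol, is lower than that on path 2, -68.6 kcal/mol.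

Two last figures go beside the barriers already given. The calculation also has a barrier on path 1 of 19.1 kcal/mol in electronic energy above the complex of the two partners at B3LYP-D3(BJ)/def2-SVP in the gas phase. Next to it stands a barrier on path 2 of 19.2 kcal/mol in electronic energy above the complex of the two partners at B3LYP-D3(BJ)/def2-SVP in the gas phase.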